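Read as drawn, the first molecule, `CC(=O)[N-:5][N+:1](C)=[CH2:9]`, carries a formal positive charge on N1 and a formal negative charge on N5. N1 bears a methyl group and is doubly bonded to the methylene carbon C9, while N5 bears an acetyl group. The second molecule, `CC(=O)[C:2](C)=[CH2:7]`, has a double bond between C2 and the methylene carbon C7, and C2 holds both a methyl group and an acetyl group. In the step C9-C2 forms and N5-C7 forms, and the product `CC(=O)[N:5]1[N:1](C)[CH2:9][C@@:2](C)(C(C)=O)[CH2:7]1` results. The ring of that product has five members, and C2 in it is bonded to four carbon atoms. In the drawn structures C9-N1 drops to a single bond, and C2-C7 drops to a single bond. The saddle point located for this step is the endo one, with the carbonyl of the acetyl group on C2 turned s-cis to the C2-C7 double bond.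

From these structures alone the forecaster reasoned that making a quaternary carbon at C2 would cost something at the saddle point. It reasoned that the methyl and acetyl groups on C2 would press against the methylene end of the first molecule and the acetyl group on N5. The forecaster judged the acyl-bearing dipole to be of middling reactivity, so it expected a barrier somewhat above that of an unsubstituted terminal alkene. For the reaction energy, the forecaster expected a strong release, because two pi bonds would be exchanged for two sigma bonds and the separated charges would be quenched. It thought that the lost conjugation in both molecules and the quaternary carbon in a small ring would temper that release.

A convention is needed at this point: what follows is electronic energy at ωB97M-V/def2-TZVP on geometries from B3LYP-D3(BJ)/def2-SVP in the gas phase wherever nothing else is named, with each barrier counted from the separated molecules. For the saddle point the calculation gives a barrier in electronic energy above the separated molecules at ωB97M-V/def2-TZVP//B3LYP-D3(BJ)/def2-SVP in the gas phase that comes to 7.3 kcal/mol. The blind forecast of 13.0 kcal/mol for the barrier in electronic energy above the separated molecules at ωB97M-V/def2-TZVP//B3LYP-D3(BJ)/def2-SVP in the gas phase was 5.7 kcal/mol too high. On the energy of the whole step, the blind forecast of -36.0 kcal/mol for the reaction energy in electronic energy between the separate, relaxed molecules of the two sides at ωB97M-V/def2-TZVP//B3LYP-D3(BJ)/def2-SVP in the gas phase was 10.3 kcal/mol too high.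

The same saddle point can be quoted in other kinds of energy. With vibrational corrections, going from electronic energy to electronic energy with zero-point energy at B3LYP-D3(BJ)/def2-SVP in the gas phase raises the barrier, counted from the separated molecules, by 1.5 kcal/mol. Next in line, going from electronic energy to enthalpy at B3LYP-D3(BJ)/def2-SVP in the gas phase moves the barrier, counted from the separated molecules, by 1.0 kcal/mol, which counts as about the same. The free energy of activation is the difference in free energy between the saddle point and the starting molecules, thermal and entropic terms included, at a stated standard state. Here going from electronic energy to free energy (harmonic, 1 atm) at B3LYP-D3(BJ)/def2-SVP in the gas phase raises the barrier, counted from the separated molecules, by 15.2 kcal/mol. With the low modes treated after Grimme, the computed value is a barrier in free energy (low modes after Grimme, 1 atm) above the separated molecules at ωB97M-V/def2-TZVP//B3LYP-D3(BJ)/def2-SVP in the gas phase that comes to 22.7 kcal/mol. Changing the standard state of that treatment leaves a barrier in free energy (low modes after Grimme, 1 M) above the separated molecules at ωB97M-V/def2-TZVP//B3LYP-D3(BJ)/def2-SVP in the gas phase that comes to 20.8 kcal/mol.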